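`CC/[N:8]=[C:4](\C)[N:6](C1CC1)[C:1](C)=O>>CC[N:8](/[C:4](C)=[N:6]/C1CC1)[C:1](C)=O`

`CC/[N:8]=[C:4](\C)[N:6](c1ccco1)[C:1](C)=O>>CC[N:8](/[C:4](C)=[N:6]/c1ccco1)[C:1](C)=O`

Taken from left to right as drawn, the one reaction is a 1,3-shift of an acyl group between the two nitrogens of an amidine and so is the other.

The single change between the two structures is the group on N6: the cyclopropyl member carries a three-membered all-carbon ring there, the 2-furyl member a five-membered ring holding one oxygen atom, bound through the ring carbon next to that oxygen. On the left-hand side of each reaction stands an amidine in which N6 bears this group and an acetyl group, whose carbonyl carbon is C1, while N8 bears an ethyl group and is doubly bonded to C4. On the right-hand side stands the isomer in which the acetyl group stands on N8, which thus bears both the ethyl group and the acetyl group, and N6 is doubly bonded to C4. In both members, the right-hand side has the bond C1-N8, which the left-hand side lacks, and the bond C1-N6 is gone. C4-N8 drops to a single bond, and N6-C4 rises to a double bond. The varied group stands directly on N6, an atom whose bonds change, on both sides of each reaction.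

A reaction energy is, for both members, the difference between the reactant and the product, each at its lowest located minimum, left-hand side subtracted from right-hand side; reactants and products keep the structures optimised at B3LYP-D3(BJ)/def2-SVP, where their harmonic frequencies are computed as well; what is compared throughout is the reaction energy at B3LYP-D3(BJ)/def2-SVP in the gas phase; a difference of 1.0 kcal/mol or less is too close to call; above that, the lower reaction energy is the more negative or less positive one; the conditions behind a free energy are an ideal gas at 1 atm for each molecule, and 298.15 K.

In electronic energy the cyclopropyl member shows a reaction energy of -3.9 kcal/mol, the 2-furyl member one of -8.0 kcal/mol; the two differ by 4.1 kcal/mol, with the 2-furyl member the lower.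

In free energy, -2.6 kcal/mol is computed as the reaction energy of the cyclopropyl member, -6.1 kcal/mol as that of the 2-furyl member; the difference comes to 3.5 kcal/mol, and the lower value belongs to the 2-furyl member.

The difference, the 2-furyl member's reaction energy less the cyclopropyl member's, is itself a reaction energy: that of a formal exchange, the 2-furyl member's reaction run forwards and the cyclopropyl member's run backwards.

As the kind of energy changes, the cyclopropyl member's reaction energy shifts by +1.3 kcal/mol, the 2-furyl member's by +1.9 kcal/mol; the difference between the two changes by 0.6 kcal/mol, from -4.1 kcal/mol to -3.5 kcal/mol.

Within the class (68 counted pairs from 62 reactions), signs aside, the median is 0.4 kcal/mol for a reaction energy's shift and 0.5 kcal/mol for a difference's change, and 0.9 kcal/mol bounds the change in eight pairs out of ten; ranking is possible in electronic energy for 41 pairs: in free energy the ranking comes out the same in 34, opposite in none, too close to call in 7; this pair is part of that count.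

For one more pair from the class, estimate the difference in free energy by the one in electronic energy; eight times out of ten the two lie within 0.9 kcal/mol; of the 41 ranked pairs the ranking survives in 34; in this class one reaction energy alone shifts no more than a difference changes: 0.4 kcal/mol against 0.5 kcal/mol in the median; the 0.9 kcal/mol reflects how the differences scatter, not how accurate the harmonic treatment is.

This pair's own difference changes by 0.6 kcal/mol between the two settings, within the rule's 0.9 kcal/mol; and the 2-furyl member keeps the lower reaction energy from electronic energy to free energy.

How often such an estimate holds was counted on some computed cases of the class; for further cases it may hold less often.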